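The bonds in play are marked in `CC[C:5]#[C:3][CH2:9][B:1](OC)OC.FC[CH:7]=[O:6]>>CC[C:5](=[C:3]=[CH2:9])[C@@H:7](CF)[O:6][B:1](OC)OC`: C5-C7 forms, B1-O6 forms and C9-B1 breaks. The step drawn here, read from left to right, is a propargylboration of an aldehyde, in which the far end of the triple bond takes the carbonyl carbon over a ring of six. Reading the drawing atom by atom, boron leaves C9 and ends up on the carbonyl oxygen O6, while C5 takes C7 as its new neighbour. O6-C7 drops to a single bond and C3-C9 rises to a double bond, so C5, C3 and C9 end up joined by two adjoining double bonds.

I want a figure for how hard this step is, and the same saddle point can be quoted several ways. How high is it in plain electronic energy? Where does it land once vibrations and temperature are counted? And from what starting point am I counting?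

Unless something else is named, an energy here is an electronic energy at ωB97M-V/def2-TZVP on geometries from B3LYP-D3(BJ)/def2-SVP in the gas phase and a barrier is counted from the separated molecules. On those terms the two molecules face a barrier that comes to 5.5 kcal/mol in electronic energy above the separated molecules at ωB97M-V/def2-TZVP//B3LYP-D3(BJ)/def2-SVP in the gas phase. Bringing in the zero-point term, the step carries a barrier that comes to 7.2 kcal/mol in electronic energy with zero-point energy above the separated molecules at ωB97M-V/def2-TZVP//B3LYP-D3(BJ)/def2-SVP in the gas phase. Enthalpy gives a barrier that comes to 5.9 kcal/mol in enthalpy above the separated molecules at ωB97M-V/def2-TZVP//B3LYP-D3(BJ)/def2-SVP in the gas phase. Free energy is the next kind to look at, and there the step carries a barrier that comes to 22.5 kcal/mol in free energy (harmonic, 1 atm) above the separated molecules at ωB97M-V/def2-TZVP//B3LYP-D3(BJ)/def2-SVP in the gas phase. The treatment of low modes after Grimme places each vibration's entropy between that of a harmonic oscillator and that of a free rotor, closer to the rotor the softer the vibration, and keeps zero-point energy and enthalpy harmonic. With that treatment the step has a barrier that comes to 21.9 kcal/mol in free energy (low modes after Grimme, 1 atm) above the separated molecules at ωB97M-V/def2-TZVP//B3LYP-D3(BJ)/def2-SVP in the gas phase. The standard state is the last thing on my list to change. The harmonic count then gives a barrier that comes to 20.6 kcal/mol in free energy (harmonic, 1 M) above the separated molecules at ωB97M-V/def2-TZVP//B3LYP-D3(BJ)/def2-SVP in the gas phase. The Grimme count then gives a barrier that comes to 20.0 kcal/mol in free energy (low modes after Grimme, 1 M) above the separated molecules at ωB97M-V/def2-TZVP//B3LYP-D3(BJ)/def2-SVP in the gas phase.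

Up to now every figure starts from the separated molecules. The two partners also form a complex at the reactant end of the path, and that complex is a second place to start. Starting there, the step has a barrier that comes to 13.5 kcal/mol in electronic energy above the complex of the two partners at ωB97M-V/def2-TZVP//B3LYP-D3(BJ)/def2-SVP in the gas phase. On the free-energy side the step has a barrier that comes to 15.8 kcal/mol in free energy (low modes after Grimme, 1 atm) above the complex of the two partners at ωB97M-V/def2-TZVP//B3LYP-D3(BJ)/def2-SVP in the gas phase. How far apart do the two zeros lie? Counted from the complex of the two partners the barrier in electronic energy at B3LYP-D3(BJ)/def2-SVP in the gas phase is 11.3 kcal/mol higher than counted from the separated molecules. The depth of the complex is no sharp number here: in a double-zeta basis close partners borrow each other's basis functions, and that lowers both the complex and the transition state by a few kcal/mol against the separated molecules.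

Beyond the saddle point lies the product `C=C=C(CC)[C@@H](CF)OB(OC)OC`. The step ends with a -36.9 kcal/mol reaction energy in electronic energy between the minima at the two ends of the path at ωB97M-V/def2-TZVP//B3LYP-D3(BJ)/def2-SVP in the gas phase. The path also shows a -38.5 kcal/mol reaction energy in electronic energy between the minima at the two ends of the path at B3LYP-D3(BJ)/def2-SVP in the gas phase.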